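Look at what hangs on the reacting atoms in `CC[C:1](C)=[N+:4]=[N-:3].COC(=O)[CH:7]=[CH2:2]>>CC[C@:1]1(C)[N:4]=[N:3][C@@H:7](C(=O)OC)[CH2:2]1`: an ethyl and a methyl group on C1, two hydrogens on C2, and an ester group and one hydrogen on C7. As drawn, from left to right, this step is a 1,3-dipolar cycloaddition of a diazo compound to an alkene.

The diazo compound, `CC[C:1](C)=[N+:4]=[N-:3]`, carries its reacting atoms as a chain of three: C1, N4 and N3. C1 has no hydrogen on it. It is double-bonded to N4, which bears the formal positive charge, and N4 is double-bonded to the end nitrogen N3, which bears the formal negative charge. N3 carries no substituent at all. The alkene, `COC(=O)[CH:7]=[CH2:2]`, has two different ends: C2 is a bare methylene end, while C7 holds the carbonyl carbon of the ester group, and that carbonyl carbon carries the methoxy group.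

Two new bonds join the molecules. C1-C2 forms between the substituted carbon of the diazo compound and the methylene end of the alkene. N3-C7 forms between the end nitrogen and the alkene carbon that holds the ester group. C1-N4 drops to a single bond, and C2-C7 drops to a single bond.

New in the product, `CC[C@:1]1(C)[N:4]=[N:3][C@@H:7](C(=O)OC)[CH2:2]1`, is a five-membered ring running C1, N4, N3, C7, C2 and back to C1, with a double bond between the two nitrogens and no formal charges left. C1 now bears ethyl, methyl, N4 and C2. C7 now bears the ester group, one hydrogen, N3 and C2. Both carbons are stereocentres, with their configurations as drawn.

The geometries come from B3LYP-D3(BJ)/def2-SVP; the barriers, electronic energies in the gas phase, count from the complex of the two partners. Counted from the separated molecules this step's barrier at B3LYP-D3(BJ)/def2-SVP is 0.4 kcal/mol: the two first bind to a complex 7.7 kcal/mol below them, and it is from that complex that the climb to the saddle point starts; so the barriers here count from it. The depth of the complex is no sharp number here: in a double-zeta basis close partners borrow each other's basis functions, and that lowers both the complex and the transition state by a few kcal/mol against the separated molecules. This step's barrier is 8.1 kcal/mol at B3LYP-D3(BJ)/def2-SVP and 8.6 kcal/mol at B3LYP-D3(BJ)/def2-TZVP: it moves by +0.5 kcal/mol. Among the 674 steps of its class computed alike the median move is +1.0 kcal/mol; between +0.4 kcal/mol and +1.7 kcal/mol lie eight of ten: this step lies inside that span. What to allow for on a next step of this class computed alike: 0.7 kcal/mol around the barrier at B3LYP-D3(BJ)/def2-SVP with the class's median added, as in eight of ten or more of these steps. For this step too the sum came within the allowance: 9.1 kcal/mol, 0.5 kcal/mol from its barrier at B3LYP-D3(BJ)/def2-TZVP; taken as it is, the barrier at B3LYP-D3(BJ)/def2-SVP misses that at B3LYP-D3(BJ)/def2-TZVP by 0.5 kcal/mol; this step is one of the 674 steps counted.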